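`C[C:2]1(C)[C:7](=O)[O:6][C@@H:9]1c1ccoc1`

Two methyl groups sit on C2, and C9 carries one hydrogen and a furan ring, joined through a ring carbon that is not next to the ring oxygen, in the reaction as drawn: `C[C:2]1(C)[C:7](=O)[O:6][C@@H:9]1c1ccoc1>>C[C:2](C)=[CH:9]c1ccoc1.O=[C:7]=[O:6]`. As drawn, from left to right, this step is a loss of carbon dioxide from a beta-lactone ([2+2] cycloreversion to an alkene). The reactant `C[C:2]1(C)[C:7](=O)[O:6][C@@H:9]1c1ccoc1` holds a four-membered ring of three carbons and one oxygen. C2 is bonded to C7, the carbonyl carbon, which carries its double-bonded oxygen outside the ring; C7 is bonded to the ring oxygen O6; O6 is bonded to C9; and C9 closes back onto C2. C9 is also the one stereocentre drawn in the reactant, and the product side has none. That side holds two separate molecules. One is the alkene `C[C:2](C)=[CH:9]c1ccoc1`, with C2 and C9 as its two double-bonded carbons. The other is carbon dioxide, `O=[C:7]=[O:6]`, made of C7, O6 and the carbonyl oxygen. The C2-C7 bond breaks, and the C9-O6 bond breaks. C2-C9 rises to a double bond. O6-C7 rises to a double bond. No new pair of atoms is joined: each of these double bonds stands where the reactant has a single bond. By reaction energy is meant the difference between the separate, relaxed molecules of the two sides; the two levels differ in how the energy is computed, not in the structures: the geometries are those of B3LYP-D3(BJ)/def2-SVP; the energies are electronic, in the gas phase. This step's reaction energy reads -11.6 kcal/mol at M06-2X/def2-TZVP and -9.3 kcal/mol at ωB97M-V/def2-TZVP, a shift of +2.3 kcal/mol. Among the 172 steps counted for this class, the shift has its median at +1.9 kcal/mol; +1.2 kcal/mol to +2.3 kcal/mol holds eight of ten; this step, one of those counted, lies at the upper end of that span. For a further step in this class, add 1.9 kcal/mol to the value at M06-2X/def2-TZVP, and the result estimates that step's reaction energy at ωB97M-V/def2-TZVP, allowing 0.7 kcal/mol, that span's farthest reach from its median; such a margin covers the move from one level to the other and says nothing of the error left at the second. On this step: -11.6 kcal/mol plus 1.9 kcal/mol gives -9.7 kcal/mol, against -9.3 kcal/mol at ωB97M-V/def2-TZVP; the difference, 0.4 kcal/mol, is inside the margin.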